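The groups on the reacting atoms can be read straight off the drawing: `C1COC(/[CH:3]=[CH:1]\[CH2:6][N:8]=[N+:9]=[N-:5])O1>>C1COC([C@@H:3]([N:5]=[N+:9]=[N-:8])[CH:1]=[CH2:6])O1`. As drawn, from left to right, this step is a [3,3]-sigmatropic shift of an allylic azide (Winstein rearrangement). On the left, C6 is a methylene carbon that carries the azide through N8, and the azide runs N8, N9, N5, with N5 as its free end. C6 is bonded to C1, which has one hydrogen and is joined to C3 by a double bond, drawn cis. C3 has one hydrogen and is bonded to the acetal carbon. That carbon belongs to a five-membered ring of three carbons and two oxygens, and both oxygens are bonded to it. N5 and C3 stand at the two ends of the chain C3, C1, C6, N8, N9, N5. In the step, N5-C3 forms and N8-C6 breaks. C6-C1 rises to a double bond, and C1-C3 drops to a single bond. New in the product is a vinyl group on C3, with C6 as its methylene end. C3 now bears the azide through N5 and is a stereocentre, and N8 is the free end of the azide. Electronic energies in the gas phase, barriers from the reactant at its lowest located minimum; both levels on geometries from B3LYP-D3(BJ)/def2-SVP. 27.5 kcal/mol at B3LYP/def2-SVP, 25.5 kcal/mol at B3LYP-D3(BJ)/def2-SVP: this step's barrier moves by -2.0 kcal/mol between the two. Its class, 71 steps computed alike, has a median of -2.7 kcal/mol for that change, with eight of ten from -3.1 kcal/mol to -2.0 kcal/mol: this step lies at the upper edge of that span. What carries over to a next step computed alike is the barrier at B3LYP/def2-SVP plus the class's median, with an allowance of 0.7 kcal/mol, as an estimate of the barrier at B3LYP-D3(BJ)/def2-SVP: the sum lay that near in eight of ten or more of the steps counted. If nothing is added, this step's barrier at B3LYP/def2-SVP is 2.0 kcal/mol off the one at B3LYP-D3(BJ)/def2-SVP; adding the median gives 24.8 kcal/mol and leaves 0.7 kcal/mol: within the allowance. None of the 71 steps counted is this step.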